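The forecaster's first look falls on this drawing: `[CH:3]#[N+:7][CH2-:8].COC[C:9]1=[CH:2]CCC1>>COC[C@@:9]12CCC[C@@H:2]1[CH:3]=[N:7][CH2:8]2`. As drawn, from left to right, this step is a 1,3-dipolar cycloaddition of a nitrile ylide to an alkene. Partner A is `[CH:3]#[N+:7][CH2-:8]`, which bears C3, N7 and C8, and partner B is `COC[C:9]1=[CH:2]CCC1`, which bears C2 and C9.

I read the structures before anything else. Partner A is a chain of three atoms, C3, N7 and C8. N7 carries the plus charge and C8 the minus charge. Both ends of the chain are carbons. Partner B is a ring of five carbons with one double bond. That double bond joins C2 and C9. C9 carries the methoxymethyl group and C2 carries one hydrogen. Two bonds must form, C3-C2 and C8-C9. C2-C9 drops to a single bond. The product drawing shows a carbon-nitrogen double bond and a new ring fused to the old one.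

Now I follow the forecaster. The forecaster pictured partner A as a highly nucleophilic, electron-rich dipole. The forecaster judged partner B to be unactivated, with no conjugating group on its double bond. The forecaster argued that the methoxymethyl group on C9 would act as a plain alkyl substituent. The forecaster concluded that this partner should cost the dipole more than an activated one would. The forecaster inferred one figure for the barrier from that.

Next came the shape of the saddle point. The forecaster reasoned that two pi bonds would give way to two sigma bonds, so the step should be strongly exothermic. The transition state should then come early, with long forming bonds. The forecaster reasoned that C9 would become a quaternary centre and that the approach of C8 to it would be the harder one. The forecaster expected the slim terminal C3 to come closer to the methine C2. The forecaster expected C3-C2 to be the shorter forming bond and expected C8-C9 to be the longer.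

I commit to those items and open the calculation. The path runs in one stage. I take the bond from C3 to C2 now. The optimised structure has a C3-C2 distance of 2.41 Å at the transition state, and the forecast of 2.25 Å for C3-C2 came out 0.16 Å too short. I move to the other new bond. The saddle point shows a C8-C9 distance of 2.48 Å, and the forecast of 2.45 Å for C8-C9 came out 0.03 Å too short, which counts as a hit. For scale, I set beside them a C3-C2 distance of 1.51 Å at the product end of the path and a C8-C9 distance of 1.56 Å.

Lengths alone leave me short, so I need a second measure. Bond orders are Wiberg bond orders in the IAO basis and charges are IAO charges, at B3LYP-D3(BJ)/def2-SVP. How far have the new bonds come? The saddle point has a C3-C2 bond order of 0.25 at the transition state and a C8-C9 bond order of 0.23. The bonds that give way stand at a C2-C9 bond order of 1.60 and an N7-C8 bond order of 1.46. At the transition state, C3-C2 and C8-C9 are about equally far along. In numbers, the two forming bonds have made 24% of their change in bond order on average at the transition state. The blind forecast that the transition state would be early holds: the saddle point is early.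

Now the energy. The level is ωB97M-V/def2-TZVP//B3LYP-D3(BJ)/def2-SVP in the gas phase, the energies are given in electronic energy with zero-point energy and a barrier is counted from the complex of the two partners, unless something else is named. What does bending the partners cost? The electronic distortion energy of partner A at B3LYP-D3(BJ)/def2-SVP in the gas phase, 11.3 kcal/mol, is larger than that of partner B, 5.8 kcal/mol. Against that cost stands an electronic interaction energy of -11.8 kcal/mol between the two distorted partners at the transition state at B3LYP-D3(BJ)/def2-SVP in the gas phase. On the frontier orbitals, the gap from the HOMO of partner A to the LUMO of partner B at B3LYP-D3(BJ)/def2-SVP, 6.1 eV, and the gap from the HOMO of partner B to the LUMO of partner A at B3LYP-D3(BJ)/def2-SVP, 6.1 eV, are about the same. From end to end, the step comes to a reaction energy of -66.0 kcal/mol at ωB97M-V/def2-TZVP//B3LYP-D3(BJ)/def2-SVP in the gas phase, in electronic energy with zero-point energy, between the minima at the two ends of the path.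

I finish with the climb. One figure is a barrier of 5.4 kcal/mol at B3LYP-D3(BJ)/def2-SVP in the gas phase, in electronic energy, above the separated molecules. The figure I commit to is a barrier of 12.6 kcal/mol at ωB97M-V/def2-TZVP//B3LYP-D3(BJ)/def2-SVP in the gas phase, in electronic energy with zero-point energy, above the complex of the two partners. The blind forecast of 11.0 kcal/mol for the barrier in electronic energy with zero-point energy above the complex of the two partners at ωB97M-V/def2-TZVP//B3LYP-D3(BJ)/def2-SVP in the gas phase came out 1.6 kcal/mol too low, which counts as a hit.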